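`CC(C)O[C:5](=[O:2])[CH:3]=[C:7]=[O:8].C[C:1]#[CH:9]>>CC(C)O[c:5]1[o:2][cH:9][c:1](C)[c:7](=[O:8])[cH:3]1`

`CC(C)O[C:5](=[O:2])[CH:3]=[C:7]=[O:8].FC(F)(F)[C:1]#[CH:9]>>CC(C)O[c:5]1[o:2][cH:9][c:1](C(F)(F)F)[c:7](=[O:8])[cH:3]1`

Each of the two reactions drawn here, read from left to right, is a [4+2] cycloaddition of an alpha-oxoketene with an alkyne to a 4H-pyran-4-one.

One partner is common to the methyl member and the trifluoromethyl member: `CC(C)O[C:5](=[O:2])[CH:3]=[C:7]=[O:8]`, an isopropyl ester whose carbonyl carbon C5 carries the carbonyl oxygen O2 and is joined to C3. C3 bears one hydrogen and stands in a double bond to C7, and C7 is in turn double-bonded to O8, which completes the ketene unit. The other partner is a terminal alkyne in each case, with the triple bond C9-C1 and one hydrogen on C9. The methyl member uses `C[C:1]#[CH:9]`, and the trifluoromethyl member uses `FC(F)(F)[C:1]#[CH:9]`.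

In both members, two bonds form: O2-C9 and C7-C1. No connection between atoms breaks. The drawn bonds rearrange around the new ring: O2-C5 drops to a single bond, C5-C3 rises to a double bond, C3-C7 drops to a single bond, and C9-C1 drops to a double bond.

The one group that is changed stands on C1, an atom of the new C7-C1 bond: a methyl group in the methyl member, a trifluoromethyl group in the trifluoromethyl member. The products are `CC(C)O[c:5]1[o:2][cH:9][c:1](C)[c:7](=[O:8])[cH:3]1` and `CC(C)O[c:5]1[o:2][cH:9][c:1](C(F)(F)F)[c:7](=[O:8])[cH:3]1`. Each contains a six-membered ring of one oxygen atom and five carbon atoms. The ring runs through O2, C5, C3, C7, C1 and C9 and closes back on O2. C7 bears O8 as its ketone oxygen, C5 bears the isopropoxy group, and C9 keeps its hydrogen.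

The zero of both barriers is the separated molecules; which barrier is the lower is said only for gaps over 1.0 kcal/mol; both media are asked on one set of geometries, optimised in the gas phase; the kind of energy and the level stay the same throughout: electronic energy, at B3LYP-D3(BJ)/def2-SVP.

The methyl member's barrier stands at 19.0 kcal/mol and the trifluoromethyl member's at 17.0 kcal/mol in the gas phase: the two lie 2.0 kcal/mol apart, and the trifluoromethyl member has the lower barrier.

The barriers in a conductor-like polarizable continuum model of acetonitrile are 21.9 kcal/mol for the methyl member and 19.1 kcal/mol for the trifluoromethyl member; between the two lies a gap of 2.8 kcal/mol, the trifluoromethyl member being the lower.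

The methyl member's barrier moves by +2.9 kcal/mol from the gas phase to the conductor-like model of acetonitrile, the trifluoromethyl member's by +2.1 kcal/mol; the gap between the two, counted as the trifluoromethyl member's barrier less the methyl member's, changes from -2.0 kcal/mol to -2.8 kcal/mol, by 0.8 kcal/mol.

For the 299 pairs counted in this class, which 216 reactions make up, the sizes of the moves have these medians: 2.6 kcal/mol for a barrier, 0.4 kcal/mol for a gap; for eight of ten gaps the move is 0.7 kcal/mol or less; where the gap is called in the gas phase, in 196 pairs, the order holds in the conductor-like model of acetonitrile in 170, turns in 2 and is too close to call in 24; this pair is among those counted.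

When a further pair of the class is taken up, the gap in the gas phase carries over to the conductor-like model of acetonitrile as it is, within 0.7 kcal/mol in eight cases of ten; the barriers themselves move at least twice as far: 2.6 kcal/mol in the median against 0.4 kcal/mol; how true the continuum model is lies outside these numbers.

For this pair the gap's move is 0.8 kcal/mol: beyond the 0.7 kcal/mol of eight in ten; and the order stands: the lower barrier is the trifluoromethyl member's in the gas phase and in the conductor-like model of acetonitrile.

How often such an estimate holds was counted on some computed cases of the class; for further cases it may hold less often.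

Outside that comparison, on the same geometries, the more reliable ωB97M-V/def2-TZVP gives gas-phase barriers of 27.4 kcal/mol for the methyl member and 24.6 kcal/mol for the trifluoromethyl member.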